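A: The forecaster could see the structures, the bonds that change, the level and the medium, and it could see no number of the calculation. The step as drawn: `C[C:4](=[O:8])[C@@H:7](CC#N)[SiH3:3]>>C/[C:4]([O:8][SiH3:3])=[CH:7]\CC#N`.

B: How do you name it?

A: The step drawn here, read from left to right, is a 1,3-shift of a silyl group from carbon to oxygen.

B: What can anyone read off the drawing?

A: On the left, Si3 is bonded to C7, which carries the cyanomethyl group and stands next to the carbonyl carbon C4. C4 also carries a methyl group. On the right, Si3 is bonded to O8. Si3-O8 forms and Si3-C7 breaks, while C4-O8 drops to a single bond and C7-C4 rises to a double bond.

B: What did the forecaster make of that?

A: The forecaster pictured silicon with partial bonds to both carbon and oxygen, in a cyclic arrangement of Si3, C7, C4 and O8. It reasoned that the silicon-oxygen bond that forms should be much stronger than the silicon-carbon bond that breaks. The forecaster expected the methyl group on C4 to stabilise the new double bond, and it reasoned that the cyano group should ease the loosening at C7.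

B: And the height of the barrier?

A: The forecaster judged that a shift of this type would be thermally accessible but slow, and it settled on one figure.

B: The geometry and the position of the saddle point?

A: The forecaster expected Si3-C7 to be clearly stretched and Si3-O8 to stay longer than a normal single bond. It reasoned that an exothermic step should lean toward the reactant side, but that the large geometric reorganisation should make the transition state central.

B: Now the calculation. Energies?

A: The level is B3LYP-D3(BJ)/def2-SVP in the gas phase and the energies are given in electronic energy, unless something else is named; a barrier is counted from the reactant at its lowest located minimum. Across the step the calculation gives a -6.0 kcal/mol reaction energy in electronic energy between the separate, relaxed molecules of the two sides at B3LYP-D3(BJ)/def2-SVP in the gas phase. The climb to the saddle point comes out as a barrier of 29.4 kcal/mol in electronic energy above the reactant at its lowest located minimum at B3LYP-D3(BJ)/def2-SVP in the gas phase. The blind forecast of 28.0 kcal/mol for the barrier in electronic energy above the reactant at its lowest located minimum at B3LYP-D3(BJ)/def2-SVP in the gas phase was 1.4 kcal/mol too low, which counts as a hit.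

B: The bond to carbon?

A: The relaxed structure has Si3-C7 at 1.92 Å at the reactant end of the path, and the saddle point has Si3-C7 at 2.26 Å at the transition state. The forecast of 2.25 Å for Si3-C7 was 0.01 Å too short, which counts as a hit.

B: The bond to oxygen?

A: The path ends with Si3-O8 at 1.69 Å at the product end of the path, and the saddle point holds Si3-O8 at 1.92 Å at the transition state. The forecast of 1.95 Å for Si3-O8 was 0.03 Å too long, which counts as a hit.

B: What do the charges on silicon and oxygen look like?

A: Charges are IAO charges and bond orders are Wiberg bond orders in the IAO basis. Silicon starts with a charge of 0.63 e on Si3 at the reactant end of the path and carries a charge of 0.75 e on Si3 at the transition state. Oxygen starts with a charge of -0.39 e on O8 at the reactant end of the path and carries a charge of -0.48 e on O8 at the transition state.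

B: How far have the bonds come at the saddle point?

A: The two bonds to silicon stand as Si3-O8 with a bond order of 0.46 and Si3-C7 with a bond order of 0.40. The carbon-carbon and carbon-oxygen bonds stand as C7-C4 with a bond order of 1.32 and C4-O8 with a bond order of 1.39. Si3-O8 has made 57% of its change in bond order, and Si3-C7 has made 55% of its change in bond order. The two forming and breaking bonds have made 56% of their change in bond order on average. The blind forecast that the transition state would be central holds: the saddle point is central.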